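The ring of `Br[c:9]1nc[cH:1][n:5][n:6]1` has six atoms, three of them nitrogen, and one bromine substituent. Bromine sits on C9, whose ring neighbours are N6 and a further nitrogen atom; C1 carries a hydrogen and stands next to N5, and N5 is bonded to N6. In `[CH:4]#[C:3]CCc1ccccc1` the triple bond joins C3 and C4: C4 carries a hydrogen, and C3 carries a two-carbon chain that ends in a phenyl group. The reaction as drawn is `Br[c:9]1nc[cH:1][n:5][n:6]1.c1ccc(CC[C:3]#[CH:4])cc1>>Br[c:9]1nc[cH:1][c:3](CCc2ccccc2)[cH:4]1.[N:5]#[N:6]`. Two bonds form, C9-C4 and C1-C3, and two break, C9-N6 and N5-C1. Which alkyne carbon goes to which ring carbon is fixed in the drawing: C4 goes to the bromine-bearing C9, and C3, with its chain, goes to C1. N5 and N6 leave the ring as `[N:5]#[N:6]`, and what stays behind is `Br[c:9]1[cH:4][c:3](CCc2ccccc2)[cH:1]cn1`, with bromine still on C9 and the chain on C3, which now stands between C1 and C4. On the two sides of the drawing, N6-N5 is a ring bond and then the triple bond of dinitrogen, and C4-C3 is a triple bond and then a ring bond.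

The step drawn here, read from left to right, is a Diels-Alder reaction of a triazine or pyridazine with an alkyne in which dinitrogen leaves in the same kinetic step. From the saddle point the path followed at this level leads down to the aromatic ring and dinitrogen and passes the bicyclic adduct's geometry without stopping at a minimum.

The setting, unless another is named: electronic energy, B3LYP-D3(BJ)/def2-SVP, the gas phase, with a barrier measured from the complex of the two partners. The charges are IAO charges and the bond orders are of Wiberg's kind, in the IAO basis. The atom pairs to watch are C9 and C4, and C1 and C3: the point at 2% of the stretch of the path in which the bonds change has an electronic energy at B3LYP-D3(BJ)/def2-SVP in the gas phase of 20.4 kcal/mol above the complex of the two partners, with 2.42 Å for C9-C4 (bond order 0.11), 2.47 Å for C1-C3 (0.10), 1.34 Å for C9-N6 (1.37), 1.34 Å for N5-C1 (1.42). Where does the transition state lie? The transition state comes at 18% of the stretch of the path in which the bonds change. How high is that point? The calculation gives a barrier of 28.7 kcal/mol at B3LYP-D3(BJ)/def2-SVP in the gas phase, in electronic energy, above the complex of the two partners, beside a barrier of 30.1 kcal/mol at ωB97M-V/def2-TZVP//B3LYP-D3(BJ)/def2-SVP in the gas phase, in electronic energy, above the complex of the two partners. How far have the four bonds come at the transition state? At the transition state the four forming and breaking bonds stand, on average, at 21% of their change in bond order; under 40% counts as early and over 60% as late, so it is early; the per cent of the stretch measures something else, the place on the way.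

Do C9-C4 and C1-C3 change together or one after the other? Along the path C9-C4 and C1-C3 change together. By what point has each of them made its change? C9-C4 has made half of its change by 30% of the stretch of the path in which the bonds change, and C1-C3 has made half of its change by 32% of that stretch. How do the breaking bonds stand beside the forming ones at C9 and C1? Along the path C9-N6 lags behind C9-C4, and along the path C1-C3 changes before N5-C1. By what point have the bonds to N6 and N5 made their change? C9-N6 has made half of its change by 64% of the stretch of the path in which the bonds change, and N5-C1 has made half of its change by 65% of that stretch. The path runs in two stages through a single transition state, with no minimum between them.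

The bonds to look at now are C9-N6 and N5-C1, with C9-C4 and C1-C3 beside them: the point at 98% of the stretch of the path in which the bonds change has an electronic energy at B3LYP-D3(BJ)/def2-SVP in the gas phase of 58.6 kcal/mol below the complex of the two partners, with 1.42 Å for C9-C4 (bond order 1.31), 1.41 Å for C1-C3 (1.31), 2.29 Å for C9-N6 (0.09), 2.25 Å for N5-C1 (0.11). The point at 98% of that stretch is not the path's end: its energy stands 36.6 kcal/mol above the minimum at the product end of the path. The step has a -95.2 kcal/mol reaction energy at B3LYP-D3(BJ)/def2-SVP in the gas phase, in electronic energy, between the minima at the two ends of the path.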